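Student: Here is the step I am stuck on: `N(C(=O)N(c1c(sc(CO)[c:6]1)C(OC)=O)C[CH:3]=[CH2:1])c1ccc(C)cc1>>COC(c1sc([c:6]2[C@H:3](CN(C(Nc3ccc(C)cc3)=O)c21)[CH2:1])CO)=O`. Which bonds change, and how high is the barrier?

Tutor: Begin with the bonds. C3-C6 forms, and C1-C3 becomes a single bond. No bond breaks in the drawing. Now look at what surrounds those atoms. In the reactant, C6 is a carbon of the sulfur-containing ring, with a free valence and no hydrogen drawn on it. One ring neighbour bears the hydroxymethyl group, and the other bears the nitrogen. That nitrogen carries the urea carbonyl and the allyl group, whose inner alkene carbon is C3 and whose terminal methylene is C1. In the product, a new ring runs through C6, the ring carbon bearing nitrogen, the nitrogen, the allyl methylene and C3. The unpaired electron is drawn on C1, outside that ring. The step is a closure of a five-membered ring by an aryl radical at an allyl group.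

So what does the geometry look like at the top of the barrier? How close have C3 and C6 come, and how much has the alkene bond stretched? The forming bond shows a C3-C6 separation of 2.28 Å at the transition state, and the alkene bond shows C1-C3 measuring 1.35 Å at the saddle point. Compare C1-C3 measuring 1.32 Å at the reactant end. The new ring carries C3-C6 at 1.52 Å at the path's end, alongside C1-C3 measuring 1.48 Å in the path's last minimum.

That leaves your second question, and also where the step finishes. For the energies, values are gas-phase free energy (1 atm, 298 K, Grimme's treatment of low modes), counted from the minimum on the reactant side. Behind energies and coordinates stands OrbMol v2, a neural network potential. The calculation shows a 2.0 kcal/mol barrier. The balance of the step is a -34.4 kcal/mol reaction energy between the two end minima. One initial conformer stands behind the barrier. The potential imitates ωB97M-V with def2-TZVPD.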